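Which bonds have to be made and broken in `O=c1o[cH:7][cH:3][cH:9][cH:2]1.Cc1ccc([CH:6]=[CH2:4])cc1>>Cc1ccc([C@H:6]2[C@@H:2]3C(=O)O[C@@H:7]([CH:3]=[CH:9]3)[CH2:4]2)cc1`?

Two bonds have to be made, C2-C6 and C7-C4. As drawn, from left to right, this step is a Diels-Alder reaction of a 2-pyrone with an alkene.

On the left stands the pyrone `O=c1[cH:2][cH:9][cH:3][cH:7]o1`, a six-membered ring of five carbons and one oxygen, with a carbonyl group on the carbon next to that oxygen. Its partner, the alkene `[CH2:4]=[CH:6]c1ccc(C)cc1`, is a benzene ring with a methyl group and, opposite it, a vinyl group. In the pyrone, C2 lies beside the carbonyl carbon and C7 beside the ring oxygen, and each of them carries one hydrogen. In the vinyl group, C6 carries the benzene ring and one hydrogen, and C4 is the methylene end.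

Nothing has to be broken outright: the other changes are changes of bond order. Drawn with alternating bonds, the pyrone has its double bonds at C2-C9 and C3-C7, and each of these drops to a single bond. C9-C3 rises to a double bond. C6-C4 drops to a single bond.

The product `Cc1ccc([C@@H:6]2[CH2:4][C@@H:7]3[CH:3]=[CH:9][C@H:2]2C(=O)O3)cc1` is one bicyclic molecule. Its two bridgehead carbons, C2 and C7, are linked by three bridges of two atoms each: the ester group, C9 with C3, and C6 with C4. The benzene ring stands on the bridge carbon bonded to C2, and the methylene carbon is bonded to C7. C6, C2 and C7 are drawn as stereocentres in the product.

Each reaction energy is the difference between the separate, relaxed molecules of the two sides: what the product side has, less what the reactant side has; energies, geometries and harmonic frequencies alike come from B3LYP-D3(BJ)/def2-SVP, gas phase; the class is one in which two molecules become one. The correction of this step is +4.6 kcal/mol: its reaction energy is -23.3 kcal/mol in electronic energy and -18.7 kcal/mol with zero-point energy. Every vibration keeps some energy even at absolute zero, its zero-point energy; where two molecules join, part of their translation and rotation turns into new vibrations, which add to the product side's zero-point energy. Over 22,029 computed steps of every class in which two molecules become one (up to 28 non-hydrogen atoms), the corrections have their median at +4.5 kcal/mol; +3.4 kcal/mol to +5.6 kcal/mol holds four in five; so a step of no known class is estimated by its electronic reaction energy plus 4.5 kcal/mol, with 1.1 kcal/mol as the margin. That count is mostly of cycloadditions, though, and a whole class of any kind can lie outside its margin. Among 317 counted steps of this class the median correction is +4.5 kcal/mol; +4.1 kcal/mol to +4.9 kcal/mol holds four in five; the step told here stands inside that range. The finer rule puts the reaction energy with zero-point energy of a further step of the class at its electronic reaction energy plus 4.5 kcal/mol, margin 0.4 kcal/mol, that range's farthest reach from its median; both margins are on the correction between the two kinds of energy, neither on the level's own error. On this step the coarser rule gives -18.8 kcal/mol against -18.7 kcal/mol computed: 0.1 kcal/mol apart, inside the coarser rule's margin of 1.1 kcal/mol. With the class's median instead, -23.3 kcal/mol plus 4.5 kcal/mol makes -18.8 kcal/mol, 0.1 kcal/mol away from the computed -18.7 kcal/mol, inside the class's margin of 0.4 kcal/mol; of the two rules neither lands nearer.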